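Question: how far along its path does the saddle point of this step lie, and where does that place the step among others of its class?

At the reactant end of the path, before any bond has started to change, the molecule is `COCc1cc[c:1]([N+:9]#[C-:2])cc1`, and at the other end it is `COCc1cc[c:1]([C:2]#[N:9])cc1`. The step drawn here, read from left to right, is a rearrangement of an isocyanide to a nitrile.

The reactant is built on a benzene ring of six carbon atoms, and two groups stand on opposite carbons of that ring. One is an isocyano group. The other is a methoxymethyl group: a methylene carbon joined to the ring and to an oxygen that carries a methyl group.

C1 is the ring carbon that bears the isocyano group. In the reactant C1 is bonded to N9, and N9 is joined to the terminal carbon C2 by a triple bond. As drawn, N9 carries a formal positive charge and C2 a formal negative charge. The two ring carbons next to C1 each carry a hydrogen and no further group. The methoxymethyl group stands on the ring carbon opposite C1, so it sits neither on a reacting atom nor next to one.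

Two bonds change in this step: C1-C2 forms and C1-N9 breaks. N9 and C2 stay joined to each other, and the link between them is drawn as a triple bond in both structures. In the product C1 carries C2, and N9 is the terminal atom, with no formal charge on either of the two. Counting neighbours makes the change plain. C1 has three in both structures: two ring carbons and one atom of the group. C2 goes from one neighbour to two, and N9 goes from two neighbours to one. The ring, its hydrogens and the methoxymethyl group are drawn alike at both ends. No atom enters and none leaves, so reactant and product are isomers, and one molecule goes in and one comes out.

How far have C1-C2 and C1-N9 come at the saddle point?

At B3LYP-D3(BJ)/def2-SVP in the gas phase: electronic energies, counted from the minimum at the reactant end of the path; a bond's progress is the share made of its change in Wiberg bond order between the path's two ends. 42.0 kcal/mol is the barrier, -19.4 kcal/mol the reaction energy. The saddle point has C1-C2 at 1.64 Å (bond order 0.69) and C1-N9 at 1.79 Å (bond order 0.44). The 195 steps of its class, computed alike, have a median of 61% for how far the two forming and breaking bonds have come at the saddle point, and eight of ten lie between 53% and 62%; here it is 61% on the mean: this step lies at that median. Its class beside two others computed alike, in the order of their median reaction energies; each gives that median and the median of how far the bonds have come at the saddle points: a Diels-Alder reaction, 3,848 steps: -34.9 kcal/mol, 35%; this step's class, 195 steps: -19.3 kcal/mol, 61%; a Diels-Alder reaction of an azine with an alkene, 210 steps: -7.0 kcal/mol, 42%. On a next step of this step's class allow for 8 points to either side of the class's median: eight of ten or more of its steps lie within that. At the more reliable ωB97M-V/def2-TZVP the median reaction energy for the Diels-Alder reaction of an azine with an alkene would be about -13 kcal/mol in place of -7.0 kcal/mol.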